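Student: How far along its path does the saddle point of this silyl step lie, and does the step go with others of its kind?

Tutor: Let us begin with the drawing, `C[N:6]([SiH3:8])[CH:4]=[O:3]>>C/[N:6]=[CH:4]/[O:3][SiH3:8]`, and with the groups on the reacting atoms. On the left, N6 bears three groups: a methyl group, the silyl group around Si8 with its three hydrogens, and C4. C4 in turn bears one hydrogen and is double-bonded to O3, and O3 has no further neighbour. So the left-hand structure is a formamide whose nitrogen carries a methyl group and a silyl group. On the right, N6 bears the methyl group and is double-bonded to C4, Si8 stands on O3, and C4 still bears its one hydrogen. Neither structure carries a formal charge, and neither contains a ring.

As drawn, from left to right, this step is a 1,3-shift of a silyl group from nitrogen to oxygen.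

Now take the drawn changes one at a time. The bond Si8-N6 breaks. The bond Si8-O3 forms. These are the two bonds that the drawing marks as lost and made, and they share the silicon atom Si8. Between the nitrogen and the oxygen stands C4, and the silyl group passes from one end of the chain of N6, C4 and O3 to the other end. The chain itself stays connected, with C4 bonded to N6 and to O3 on both sides of the arrow. The drawing also moves the double bond: N6-C4 rises to a double bond, and C4-O3 drops to a single bond.

Count the neighbours atom by atom. N6 goes from three neighbours to two, and O3 goes from one neighbour to two. C4 has three neighbours on both sides, and Si8 has four on both sides: its three hydrogens and one further atom, N6 on the left and O3 on the right. The methyl group on N6 and the hydrogen on C4 stand next to the reacting atoms on both sides of the arrow.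

For your question, the two bonds to watch are Si8-O3 and Si8-N6, the pair at the silicon atom, and the point to look at is the saddle point between the two structures.

At B3LYP-D3(BJ)/def2-SVP in the gas phase: electronic energies, counted from the minimum at the reactant end of the path; a bond's progress is the share made of its change in Wiberg bond order between the path's two ends.

16.5 kcal/mol is the barrier, +5.0 kcal/mol the reaction energy.

At the saddle point Si8-O3 measures 1.95 Å (bond order 0.44) and Si8-N6 measures 2.03 Å (bond order 0.46).

On the mean the two forming and breaking bonds have come 52% of their way at the saddle point; the 162 steps of its class computed alike show a median of 52%, eight of ten between 48% and 54%: this step lies inside that span.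

Cut in two at their median reaction energy, +4.6 kcal/mol, these steps part so: the less uphill half has its saddle points at a median of 50%, the other half at 53%: 3 points apart, the less uphill half the less far along, but step by step the tie is weak (a correlation of +0.47 between reaction energy and progress; under +0.50): in this class the two halves do not part clearly; this step is of the more uphill half.

Taken class by class, 167 classes computed alike: the classes' saddle points lie at a median of 26% in the third with the most downhill median reaction energies (-107.9 kcal/mol to -35.0 kcal/mol), 39% in the middle third, 51% in the third at the uphill end (-7.8 kcal/mol to +38.4 kcal/mol); this step's class, at +4.6 kcal/mol, belongs to the last third; for related steps textbooks know this direction, the more downhill the earlier the saddle point, as the Hammond postulate.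

Eight of ten or more of the steps of this step's class keep within 4 points of its median; allow for as much on a next step of the class.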